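What bonds change in the step `CC(=O)[N-:2][N+:3](C)=[CH2:8].C1CC1[CH:6]=[CH2:1]>>CC(=O)[N:2]1[N:3](C)[CH2:8][CH2:1][C@@H:6]1C1CC1`, and what barrier does it have? As drawn, from left to right, this step is a 1,3-dipolar cycloaddition of an azomethine imine to an alkene. Two bonds have to be made: C8-C1 forms and N2-C6 forms. C8-N3 drops to a single bond, and C1-C6 drops to a single bond. The azomethine imine `[CH2:8]=[N+:3](C)[N-:2]C(C)=O` carries N2, N3 and C8 as a chain of three atoms. N2 bears a formal negative charge and an acetyl group. N3 bears a formal positive charge and a methyl group, and it is doubly bonded to C8, a methylene end. The alkene `[CH2:1]=[CH:6]C1CC1` is vinylcyclopropane: C1 is its methylene end, and C6 bears one hydrogen and the cyclopropyl ring. The product `CC(=O)[N:2]1[C@@H:6](C2CC2)[CH2:1][CH2:8][N:3]1C` has one new ring, five-membered, made of N2, N3, C8, C1 and C6, and the two formal charges are gone. C8 and C1 are now ring methylene groups bonded to each other, N2 is a neutral nitrogen bonded to C6, and C6 is a stereocentre bearing N2, C1, the cyclopropyl ring and a hydrogen. In this class two molecules meet at the saddle point; level, geometries and harmonic frequencies: B3LYP-D3(BJ)/def2-SVP; ideal gases, 298.15 K, 1 atm each; barriers count from the separated molecules. From electronic to Gibbs free energy a barrier adds three changes: zero-point energy, thermal enthalpy, and entropy times minus the temperature. In electronic energy the barrier is 4.7 kcal/mol, in free energy 19.2 kcal/mol: this step's correction comes to +14.5 kcal/mol. At the saddle point the two partners travel and tumble as one body; the free motion that is lost shows in the entropy term, +13.6 kcal/mol by itself. In the 101 steps counted for this class the median correction is +14.6 kcal/mol, four in five from +13.8 kcal/mol to +15.4 kcal/mol; this step's correction lies inside that range. With only the electronic barrier of a further step in hand: add 14.6 kcal/mol, keep 0.8 kcal/mol as margin; at least four of five counted steps lay inside. Tried on this step: 4.7 kcal/mol and 14.6 kcal/mol add up to 19.3 kcal/mol; the calculation gives 19.2 kcal/mol: 0.1 kcal/mol off, inside the margin.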